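Which bonds have to be made and broken in `Cl[C:1](=[CH2:6])[CH:8]=[O:2].C1C[CH:3]=[CH:4]1>>Cl[C:1]1=[CH:8][O:2][C@@H:3]2CC[C@@H:4]2[CH2:6]1`?

As drawn, from left to right, this step is a hetero-Diels-Alder reaction of a heterodiene with an alkene.

Two bonds have to be made: C6-C4 and O2-C3. No pair of bonded atoms is parted. C6-C1 drops to a single bond, as do C8-O2 and C4-C3, while C1-C8, a single bond on the left, rises to a double bond.

On the left stand two molecules. The heterodiene `[CH2:6]=[C:1](Cl)[CH:8]=[O:2]` is a chain of four atoms, C6, C1, C8 and O2: C6 is a methylene end, C1 carries chlorine, C8 carries one hydrogen, and O2 is the carbonyl oxygen. The alkene `[CH:3]1=[CH:4]CC1` is cyclobutene, a four-membered ring in which C3 and C4 are the alkene carbons, each with one hydrogen, and two methylene groups complete the ring. On the right stands one molecule, `Cl[C:1]1=[CH:8][O:2][C@@H:3]2CC[C@@H:4]2[CH2:6]1`: a six-membered ring of C1, C8, O2, C3, C4 and C6 that shares C3-C4 with the four-membered ring.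

Both levels are run on one set of geometries, from B3LYP-D3(BJ)/def2-SVP; all energies are electronic energies in the gas phase; by reaction energy is meant the difference between the separate, relaxed molecules of the two sides. The reaction energy of this step is -31.4 kcal/mol at B3LYP/def2-SVP, -38.0 kcal/mol at B3LYP-D3(BJ)/def2-SVP: the reaction energy shifts by -6.6 kcal/mol. Over 174 counted steps of this class, the median shift is -6.8 kcal/mol and eight of ten fall between -8.8 kcal/mol and -5.6 kcal/mol; this step is among those counted and lies inside that span. With a further step of this class in hand, its reaction energy at B3LYP/def2-SVP less 6.8 kcal/mol stands for the one at B3LYP-D3(BJ)/def2-SVP, with a margin of 2.0 kcal/mol, as far as that span reaches from the median; the margin is on the shift between the two levels alone, not on how accurate either level is. For this step the rule yields -31.4 kcal/mol less 6.8 kcal/mol, that is -38.2 kcal/mol; the value computed at B3LYP-D3(BJ)/def2-SVP is -38.0 kcal/mol, 0.2 kcal/mol away, inside the margin.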